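Two new bonds have to be made in `CCC[N-:5]/[N+:7](C)=[N:1]/C.CC(=O)[C:6]#[CH:9]>>CCC[N:5]1[N:7](C)[N:1](C)[C:6](C(C)=O)=[CH:9]1`: N1-C6 and N5-C9. Two of the drawn bonds have to lose order. N1-N7 drops to a single bond, and C6-C9 drops to a double bond. No bond breaks outright in the drawing. The nitrogen chain `CCC[N-:5]/[N+:7](C)=[N:1]/C` runs N5, N7, N1. N5 carries the propyl group and the formal negative charge. N7 carries a methyl group and the formal positive charge, and N1 carries the other methyl group. N5 is joined to N7 by a single bond as drawn, and N7 to N1 by a double bond. The two ends of the chain, N5 and N1, are the atoms that take up new bonds; N7, in the middle, takes up none. The other reactant, `[CH:9]#[C:6]C(C)=O`, is a terminal alkyne. C6 carries the acetyl group and C9 carries one hydrogen. Each of these two carbons takes up one new bond.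

Which nitrogen end meets which carbon? The drawn product `CCC[N:5]1[CH:9]=[C:6](C(C)=O)[N:1](C)[N:7]1C` settles that: N1, with its methyl group, is joined to C6, with its acetyl group, and N5, with its propyl group, is joined to C9. Its ring runs N5, N7, N1, C6, C9 and back to N5, five atoms in all, and the one double bond of that ring is C6-C9. No formal charge remains in this drawing. N1-C6 and N5-C9 form in the same step, and at the saddle point the reacting atoms form a ring of five atoms. What remains to ask is how high that saddle point stands.

No structure was relaxed in a solvent: each number there rests on single points at the gas-phase geometries and is set against the gas phase; energies are electronic, at B3LYP-D3(BJ)/def2-SVP, the barrier counted from the complex of the two partners; 0.5 kcal/mol or less counts as about the same. For this step the calculation gives a barrier of 7.0 kcal/mol in the gas phase. The acetyl group stands on C6 in both the alkyne and the drawn product. In acetonitrile the conductor-like model lowers the barrier by 0.6 kcal/mol and SMD lowers it by 0.8 kcal/mol. In toluene the conductor-like model lowers the barrier by 0.3 kcal/mol and SMD lowers it by 0.8 kcal/mol: the first counts as about the same as in the gas phase. Between the two solvents in the conductor-like model the barrier differs by 0.3 kcal/mol, which counts as about the same. The propyl group stands on N5 in both the chain and the drawn product. Charges are IAO charges. The labelled atoms are the three chain nitrogens N5, N7 and N1 and the two alkyne carbons C6 and C9; at them N1-C6 and N5-C9 form, N1-N7 drops to a single bond and C6-C9 drops to a double bond. The labelled atoms bear 0.17 e less charge, whatever its sign, at the transition state than at the reactant end of the path. In every 100 steps computed alike whose labelled atoms bear over 0.10 e less charge, signs aside, at the transition state, acetonitrile in the conductor-like model lowers the barrier in 31, raises it in 34 and leaves it about the same in 35: this step belongs to the 31 with the lower barrier; in SMD acetonitrile lowers this step's barrier.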